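I start with the ring of atoms in which the bonds change, and for that I need the structures. I write the step down: `[CH2:7]=[S+:3][O-:1].CO/[CH:8]=[CH:2]/C=O>>CO[C@@H:8]1[O:1][S:3][CH2:7][C@H:2]1C=O`. As drawn, from left to right, this step is a 1,3-dipolar cycloaddition of a sulfine (a thiocarbonyl oxide) to an alkene. I trace the ring in the product: C7, S3, O1, C8, C2, and back to C7. That makes five atoms. C7-C2 forms. O1-C8 forms. C2-C8 drops to a single bond. C7-S3 drops to a single bond. The formyl group stays on C2, and the methoxy group stays on C8. In the sulfine, S3 carries the positive charge and O1 the negative one. The product carries no charges.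

Now the saddle point. I take the saddle point and the minima on both sides from an optimisation at B3LYP-D3(BJ)/def2-SVP in gas phase. At the saddle point the five reacting atoms form a ring, and the transition state is endo, with the formyl C=O s-cis to the reacting C2-C8 double bond. Every other level here is a single point on those structures. Two questions stay open. How high is the barrier? How far does that number differ from level to level?

What follows is electronic energy at B3LYP-D3(BJ)/def2-SVP in the gas phase wherever nothing else is named, with each barrier counted from the separated molecules. The calculation gives a barrier of 4.2 kcal/mol in electronic energy above the separated molecules at B3LYP-D3(BJ)/def2-SVP in the gas phase. For the whole step I note a reaction energy of -42.1 kcal/mol in electronic energy between the separate, relaxed molecules of the two sides at B3LYP-D3(BJ)/def2-SVP in the gas phase.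

I hold the basis set and take the next level. The saddle point now stands at a barrier of 11.9 kcal/mol in electronic energy above the separated molecules at B3LYP/def2-SVP//B3LYP-D3(BJ)/def2-SVP in the gas phase. The two ends of the step lie apart by a reaction energy of -35.4 kcal/mol in electronic energy between the separate, relaxed molecules of the two sides at B3LYP/def2-SVP//B3LYP-D3(BJ)/def2-SVP in the gas phase. In electronic energy in the gas phase, the change from B3LYP-D3(BJ)/def2-SVP to B3LYP/def2-SVP//B3LYP-D3(BJ)/def2-SVP raises the barrier, counted from the separated molecules, by 7.7 kcal/mol.

Now I keep the functional of the geometry and change the basis set. I read off a barrier of 13.3 kcal/mol in electronic energy above the separated molecules at B3LYP-D3(BJ)/def2-TZVP//B3LYP-D3(BJ)/def2-SVP in the gas phase. Beside it I write a reaction energy of -23.2 kcal/mol in electronic energy between the separate, relaxed molecules of the two sides at B3LYP-D3(BJ)/def2-TZVP//B3LYP-D3(BJ)/def2-SVP in the gas phase. In electronic energy in the gas phase, the change from B3LYP-D3(BJ)/def2-SVP to B3LYP-D3(BJ)/def2-TZVP//B3LYP-D3(BJ)/def2-SVP raises the barrier, counted from the separated molecules, by 9.2 kcal/mol.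

Next comes another functional with another basis set. This step has a barrier of 8.3 kcal/mol in electronic energy above the separated molecules at M06-2X/6-311+G(d,p)//B3LYP-D3(BJ)/def2-SVP in the gas phase. Its two ends give a reaction energy of -46.5 kcal/mol in electronic energy between the separate, relaxed molecules of the two sides at M06-2X/6-311+G(d,p)//B3LYP-D3(BJ)/def2-SVP in the gas phase. In electronic energy in the gas phase, the change from B3LYP-D3(BJ)/def2-SVP to M06-2X/6-311+G(d,p)//B3LYP-D3(BJ)/def2-SVP raises the barrier, counted from the separated molecules, by 4.1 kcal/mol.

Two levels remain, both on one basis set. I take the first of them. The saddle point comes out with a barrier of 15.1 kcal/mol in electronic energy above the separated molecules at ωB97M-V/def2-TZVP//B3LYP-D3(BJ)/def2-SVP in the gas phase. The step as a whole has a reaction energy of -33.9 kcal/mol in electronic energy between the separate, relaxed molecules of the two sides at ωB97M-V/def2-TZVP//B3LYP-D3(BJ)/def2-SVP in the gas phase. In electronic energy in the gas phase, the change from B3LYP-D3(BJ)/def2-SVP to ωB97M-V/def2-TZVP//B3LYP-D3(BJ)/def2-SVP raises the barrier, counted from the separated molecules, by 11.0 kcal/mol.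

I finish with the other one. Here I find a barrier of 18.7 kcal/mol in electronic energy above the separated molecules at ωB97X-D/def2-TZVP//B3LYP-D3(BJ)/def2-SVP in the gas phase. The ends of the step stand at a reaction energy of -28.7 kcal/mol in electronic energy between the separate, relaxed molecules of the two sides at ωB97X-D/def2-TZVP//B3LYP-D3(BJ)/def2-SVP in the gas phase. In electronic energy in the gas phase, the change from B3LYP-D3(BJ)/def2-SVP to ωB97X-D/def2-TZVP//B3LYP-D3(BJ)/def2-SVP raises the barrier, counted from the separated molecules, by 14.6 kcal/mol.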